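`O=C[C:7](=[CH2:3])[CH2:5][S:8][C:9]#[N:2]>>O=C[C:7]([CH2:3][N:2]=[C:9]=[S:8])=[CH2:5]`

`CC(=O)[C:7](=[CH2:3])[CH2:5][S:8][C:9]#[N:2]>>CC(=O)[C:7]([CH2:3][N:2]=[C:9]=[S:8])=[CH2:5]`

The two reactions shown share their class: either one, taken from left to right as drawn, is a [3,3]-sigmatropic rearrangement of an allylic cyanate or thiocyanate to an isocyanate or isothiocyanate.

One group separates the two reactions: the formyl member carries a formyl group where the acetyl member carries an acetyl group. On the left-hand side of both stands an allylic thiocyanate: C7 is double-bonded to the methylene carbon C3 and single-bonded to the methylene carbon C5, C5 is bonded to S8, and S8 to C9, which ends in a triple bond to N2. On the right-hand side stands an allylic isothiocyanate, with the chain C3, N2, C9, S8. The new bond is N2-C3; S8-C5 is gone. C5-C7 rises to a double bond and C7-C3 drops to a single bond. C9-S8 rises to a double bond, and N2-C9 goes from triple to double. The changed group stands on C7 on both sides: on an atom whose bonds change, and next to C3 and C5.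

Gas phase and electronic energy are common to the four reaction energies; structures are not part of the comparison: reactants and products are those optimised at B3LYP-D3(BJ)/def2-SVP for both levels; a reaction energy is, for both members, the difference between the reactant and the product, each at its lowest located minimum, left-hand side subtracted from right-hand side; two reaction energies within 1.0 kcal/mol of each other are too close to call; otherwise the more negative one is named as the lower.

Taken at B3LYP-D3(BJ)/def2-SVP, the reaction energy is -10.1 kcal/mol in the formyl member's case and -11.6 kcal/mol in the acetyl member's; the difference comes to 1.5 kcal/mol, and the lower value belongs to the acetyl member.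

At ωB97M-V/def2-TZVP the formyl member shows a reaction energy of -1.9 kcal/mol, the acetyl member one of -3.3 kcal/mol: a difference of 1.4 kcal/mol, and the acetyl member lies lower.

The acetyl member's reaction energy less the formyl member's equals the energy of an exchange on paper, in which the acetyl member's reaction runs forwards and the formyl member's backwards.

From B3LYP-D3(BJ)/def2-SVP to ωB97M-V/def2-TZVP, +8.2 kcal/mol is the shift of the formyl member's reaction energy and +8.3 kcal/mol that of the acetyl member's; with its sign, the difference is -1.5 kcal/mol before and -1.4 kcal/mol after the change, 0.1 kcal/mol apart.

For 206 pairs from 148 reactions of the class, a pair's difference changes by a median of 0.5 kcal/mol, against 4.2 kcal/mol for a reaction energy alone, both as sizes; in eight pairs out of ten the change is 1.3 kcal/mol or less; 152 pairs can be ranked at B3LYP-D3(BJ)/def2-SVP, and at ωB97M-V/def2-TZVP the ranking is unchanged in 146, reversed in none and lost, as too close, in 6; this pair was itself counted.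

If a further pair from the class is to be judged, no correction is applied: the difference at B3LYP-D3(BJ)/def2-SVP is taken over at ωB97M-V/def2-TZVP, and eight times out of ten that misses by 1.3 kcal/mol or less; the lower member stays the lower in 146 of 152 pairs that can be ranked; the 0.5 kcal/mol of a difference compares with 4.2 kcal/mol for a reaction energy on its own: at least double; agreement between the two settings is counted; the accuracy of either level is a separate matter.

In this pair the difference changes by 0.1 kcal/mol, within the rule's 1.3 kcal/mol; the acetyl member stays the lower member, at B3LYP-D3(BJ)/def2-SVP and at ωB97M-V/def2-TZVP.

How often such an estimate holds was counted on some computed cases of the class; for further cases it may hold less often.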